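Let us look at what sits where on the board: `CC(=O)/[CH:2]=[N+:1](/C)[O-:3].C/[CH:7]=[CH:4]\OC(F)(F)F>>CC(=O)[C@@H:2]1[N:1](C)[O:3][C@H:4](OC(F)(F)F)[C@@H:7]1C`. C2 carries an acetyl group and a hydrogen, and it is double-bonded to N1. N1 carries a methyl group and O3, with the formal plus charge on N1 and the formal minus charge on O3. In the other molecule, C7 carries a methyl group, C4 carries the oxygen of the trifluoromethoxy group, and these two carbons share a double bond. Reading across to the product, C2-C7 forms, O3-C4 forms, C2-N1 drops to a single bond and C7-C4 drops to a single bond. The product as drawn holds a ring of five atoms, and the acetyl, methyl and trifluoromethoxy groups all stay on it.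

As drawn, from left to right, this step is a 1,3-dipolar cycloaddition of a nitrone to an alkene.

At the saddle point the reacting atoms form a ring of five atoms, and the shape is exo, with the acetyl carbonyl group s-trans to the C2-N1 double bond. The saddle point and the minima on both sides were optimised at B3LYP-D3(BJ)/def2-SVP, and every other level here is a single point on those geometries. What does each of those levels do to the barrier of this one step? How high is the barrier at each of them? And what becomes of the reaction energy?

Before we write any energy down, we fix the convention: the setting, unless another is named: electronic energy, B3LYP-D3(BJ)/def2-SVP, the gas phase, with a barrier measured from the separated molecules.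

We draw one column per level and go through the names, one functional after another, holding to that order all the way. To open, with B3LYP-D3(BJ)/def2-SVP as the reference, B3LYP/6-31G(d)//B3LYP-D3(BJ)/def2-SVP gives a barrier, counted from the separated molecules, that is 10.6 kcal/mol higher, in electronic energy in the gas phase. In the next column, with B3LYP-D3(BJ)/def2-SVP as the reference, PBE0-D3(BJ)/def2-SVP//B3LYP-D3(BJ)/def2-SVP moves the barrier, counted from the separated molecules, by no more than 0.8 kcal/mol, in electronic energy in the gas phase: the two values count as about the same. One column on, with B3LYP-D3(BJ)/def2-SVP as the reference, M06-2X/def2-TZVP//B3LYP-D3(BJ)/def2-SVP gives a barrier, counted from the separated molecules, that is 6.5 kcal/mol higher, in electronic energy in the gas phase. Beside that, with B3LYP-D3(BJ)/def2-SVP as the reference, ωB97M-V/def2-TZVP//B3LYP-D3(BJ)/def2-SVP gives a barrier, counted from the separated molecules, that is 5.5 kcal/mol higher, in electronic energy in the gas phase. In the closing column, with B3LYP-D3(BJ)/def2-SVP as the reference, ωB97X-D/6-311+G(d,p)//B3LYP-D3(BJ)/def2-SVP gives a barrier, counted from the separated molecules, that is 5.9 kcal/mol higher, in electronic energy in the gas phase.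

Those are the differences, so now we fill in the barriers themselves, with the reference at the head of the board. The reference column holds an 8.5 kcal/mol barrier above the separated molecules, in electronic energy at B3LYP-D3(BJ)/def2-SVP in the gas phase. The opening column holds a 19.1 kcal/mol barrier above the separated molecules, in electronic energy at B3LYP/6-31G(d)//B3LYP-D3(BJ)/def2-SVP in the gas phase. Beside it we write a 7.7 kcal/mol barrier above the separated molecules, in electronic energy at PBE0-D3(BJ)/def2-SVP//B3LYP-D3(BJ)/def2-SVP in the gas phase. The next column carries a 15.0 kcal/mol barrier above the separated molecules, in electronic energy at M06-2X/def2-TZVP//B3LYP-D3(BJ)/def2-SVP in the gas phase. Then we have a 14.0 kcal/mol barrier above the separated molecules, in electronic energy at ωB97M-V/def2-TZVP//B3LYP-D3(BJ)/def2-SVP in the gas phase. The closing column carries a 14.4 kcal/mol barrier above the separated molecules, in electronic energy at ωB97X-D/6-311+G(d,p)//B3LYP-D3(BJ)/def2-SVP in the gas phase.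

Now the reaction energies, in the same order of columns. Under the reference we write a reaction energy that comes to -32.0 kcal/mol between the separate, relaxed molecules of the two sides, in electronic energy at B3LYP-D3(BJ)/def2-SVP in the gas phase. The opening column has a reaction energy that comes to -24.1 kcal/mol between the separate, relaxed molecules of the two sides, in electronic energy at B3LYP/6-31G(d)//B3LYP-D3(BJ)/def2-SVP in the gas phase. Beside it stands a reaction energy that comes to -38.8 kcal/mol between the separate, relaxed molecules of the two sides, in electronic energy at PBE0-D3(BJ)/def2-SVP//B3LYP-D3(BJ)/def2-SVP in the gas phase. The next column has a reaction energy that comes to -34.4 kcal/mol between the separate, relaxed molecules of the two sides, in electronic energy at M06-2X/def2-TZVP//B3LYP-D3(BJ)/def2-SVP in the gas phase. Then comes a reaction energy that comes to -37.0 kcal/mol between the separate, relaxed molecules of the two sides, in electronic energy at ωB97M-V/def2-TZVP//B3LYP-D3(BJ)/def2-SVP in the gas phase. The closing column has a reaction energy that comes to -34.4 kcal/mol between the separate, relaxed molecules of the two sides, in electronic energy at ωB97X-D/6-311+G(d,p)//B3LYP-D3(BJ)/def2-SVP in the gas phase.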